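`C/[N:5]=[N+:1](\C)[N-:7]C(=O)C(F)(F)F.N#C[C:8](C#N)=[CH2:4]`

A trifluoroacetyl group sits on N7, a methyl group sits on N5 and another on the central N1. At the other reacting end, two cyano groups sit on C8, and C4 is a methylene end. The reaction as drawn is `C/[N:5]=[N+:1](\C)[N-:7]C(=O)C(F)(F)F.N#C[C:8](C#N)=[CH2:4]>>C[N:5]1[N:1](C)[N:7](C(=O)C(F)(F)F)[C:8](C#N)(C#N)[CH2:4]1`. Partner A is `C/[N:5]=[N+:1](\C)[N-:7]C(=O)C(F)(F)F`, which bears N1, N5 and N7, and partner B is `[CH2:4]=[C:8](C#N)C#N`, which bears C4 and C8. The step drawn here, read from left to right, is a 1,3-dipolar cycloaddition of an azimine to an alkene.

Which bonds have to change? The product is a five-membered ring. Two new bonds close it: N5-C4 and N7-C8. N5-N1 drops to a single bond, and C4-C8 drops to a single bond. By bond order is meant the Wiberg bond order in the IAO basis, by charge the IAO charge, at B3LYP-D3(BJ)/def2-SVP.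

Which end of the azimine should move first? The forecaster reasoned that the trifluoroacetyl group would pull the lone pair of N7 into the carbonyl. It expected N5 to offer the available lone pair and to attack C4 as the electrophilic carbon. From this, N5-C4 would stand further along than N7-C8 at the transition state. N5-C4 should sit near a typical forming-bond distance. The forecaster reasoned that N7-C8 would stay long because C8 was becoming quaternary between two cyano groups.

And the barrier? The forecaster thought that a dipole rich in electrons at N5 and a very electron-poor alkene would keep the barrier down. It also reasoned that the lost conjugation of the azimine would add some cost.

What does the transition state look like? The optimised structure shows lengths of 1.84 Å for N5-C4 and 2.54 Å for N7-C8 at the transition state. The forecast of 2.05 Å for N5-C4 is 0.21 Å longer than the calculated value. On the contact at C8, the forecast of 2.50 Å for N7-C8 is 0.04 Å shorter than the calculated value and counts as a hit.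

How far has each bond come? The new bonds carry a bond order of 0.54 for N5-C4 and a bond order of 0.13 for N7-C8. The bonds drawn double in the reactants stand at a bond order of 1.30 for N5-N1 and a bond order of 1.33 for C4-C8. N5-C4 has covered 54% of the way to its product bond order, and N7-C8 has covered 14% of the way to its product bond order. Along the path N7-C8 lags behind N5-C4. The blind forecast that N5-C4 would be further along than N7-C8 at the transition state holds: at the transition state, N5-C4 is further along than N7-C8.

Where on the path does this structure lie? This is an early transition state, and on average the two forming bonds stand at 34% of their change in bond order at the transition state. The path runs in two stages through a single transition state, with no minimum between them.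

What moves at the saddle point? The structure has a single imaginary frequency of 356i cm-1, and of the stretching of the two forming bonds in the imaginary mode, N5-C4 makes up 94%.

Which partner gives electrons? Partner A has given up 0.16 e of charge at the transition state, and partner B has taken up 0.16 e of charge at the transition state.

What does it cost to bend each partner into shape? Energies enter the account here. The level is PBE0-D3(BJ)/def2-TZVP//B3LYP-D3(BJ)/def2-SVP in the gas phase and the energies are given in electronic energy with zero-point energy, unless something else is named; a barrier is counted from the complex of the two partners. The electronic distortion energy of partner B at B3LYP-D3(BJ)/def2-SVP in the gas phase, 11.6 kcal/mol, is larger than that of partner A, 5.2 kcal/mol. The contact between the two brings an electronic interaction energy of -16.9 kcal/mol between the two distorted partners at the transition state at B3LYP-D3(BJ)/def2-SVP in the gas phase.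

How high is the barrier? The calculation gives a 16.9 kcal/mol barrier in electronic energy with zero-point energy above the complex of the two partners at PBE0-D3(BJ)/def2-TZVP//B3LYP-D3(BJ)/def2-SVP in the gas phase. The blind forecast of 10.0 kcal/mol for the barrier in electronic energy with zero-point energy above the complex of the two partners at PBE0-D3(BJ)/def2-TZVP//B3LYP-D3(BJ)/def2-SVP in the gas phase lies 6.9 kcal/mol under the calculated value.

Where does the step end? The ring closes with a reaction energy in electronic energy with zero-point energy between the minima at the two ends of the path at PBE0-D3(BJ)/def2-TZVP//B3LYP-D3(BJ)/def2-SVP in the gas phase that comes to -8.1 kcal/mol.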